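`[Pd+:3]<-1<-2(<-[CH2:5]=[CH:6]1C(=O)OC)(<-[P:1](C(C)C)(CC[P:4]2(C(C)C)C(C)C)C(C)C)[c:2]1ccc(-c2nc(Nc3cccc(c3)SC)sc2)cc1C`

The organic partner is an aryl ring bound to Pd3 through C2, with a methyl group on the ring carbon next to C2 and a thiazole para to C2. That thiazole carries an amino link to a second benzene ring, which bears a methylthio group meta to the nitrogen. Methyl acrylate shares the metal, held side-on through C5-C6, with its ester on C6 and C5 as the unsubstituted end. Your question: how high is the barrier for this aryl ring to move onto the alkene? Here is the step: `[Pd+:3]<-1<-2(<-[CH2:5]=[CH:6]1C(=O)OC)(<-[P:1](C(C)C)(CC[P:4]2(C(C)C)C(C)C)C(C)C)[c:2]1ccc(-c2nc(Nc3cccc(c3)SC)sc2)cc1C>>[Pd+:3]1<-2<-3(<-[cH]4[c:2]2([CH2:5][C@H:6]1C(=O)OC)c(cc(c4)-c1csc(n1)Nc1cc(SC)ccc1)C)<-[P:4](CC[P:1]3(C(C)C)C(C)C)(C(C)C)C(C)C`. What happens here is the shift of an aryl carbon from cationic palladium to a bound alkene. The ligands of Pd3 at the start include bis(diisopropylphosphino)ethane. The structures and energies come from the neural network potential OrbMol v2. The system is a cation with one charge, taken without a counterion. This is a single step of the cycle, from a complex treated as already formed. As drawn, C2-C5 forms, Pd3-C5 breaks, Pd3-C2 loosens and C5-C6 drops from a double to a single bond. At the start C2 stands across Pd3 from P4, at the end C6 from P1; forms with the ligands rearranged were not computed. At the start the alkene already lies near the plane of the other ligands, and the cost of turning it from an upright form is not counted.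

The forecaster had the structures, the type of step, the method and a remark on the start, but no number. The forecaster reasoned that a cationic metal pulled hard on electrons and that an electron-poor acrylate held on weakly, which made the start fairly easy to leave. It sent the aryl to the unsubstituted end C5 and left the metal on C6, whose ester it thought would support the growing metal-carbon bond. It judged that the ortho methyl and the isopropyl groups added a little strain as the aryl turned, while also pushing aryl and alkene together, and it pictured a barrier ordinary for cationic insertions. For the whole step, it weighed a weak alkene hold and a metal-aryl bond against a new carbon-carbon bond and a metal-alkyl bond, with the arene partly filling the vacant site. It placed the saddle point moderately early to central, and it let Pd3-C2 stretch only a little, as the aryl stayed bridged during the migration.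

Now to the calculation, starting with the bonds in play. At the transition state C2-C5 measures 2.09 Å; it is 2.69 Å in the first minimum and 1.52 Å in the second minimum. The forecast of 2.05 Å for C2-C5 at the transition state was 0.04 Å too short. Pd3-C2 passes from 2.07 Å in the first minimum to 2.14 Å at the saddle point. The guess for Pd3-C2 at the saddle point, 2.12 Å, ended up 0.02 Å too short. Pd3-C5 is 2.35 Å in the first minimum, 2.32 Å at the transition state and 2.74 Å in the second minimum. C6-C5 moves from 1.36 Å through 1.41 Å in the transition state to 1.53 Å. At the transition state Pd3-C6 is 2.16 Å, in the second minimum 2.10 Å. Next comes the chelate frame around the metal. At the saddle point Pd3-P4 stands at 2.33 Å; it is 2.37 Å in the first minimum and 2.26 Å in the second minimum. Pd3-P1 passes from 2.29 Å through 2.33 Å at the saddle to 2.39 Å. In the first minimum the angle P4-Pd3-P1 is 86°, at the saddle point 86°, in the second minimum 87°. Then the energies. OrbMol v2 was fitted to ωB97M-V/def2-TZVPD, and a small network trained at that level on similar steps corrected its electronic energies. The ring that moved stays on Pd3 at the end, side-on through C2 and its neighbour. Barriers count from the starting minimum, in gas-phase electronic energy, except where stated. The answer to your question is a saddle point 3.2 kcal/mol above the start in electronic energy. A single initial conformer underlies the barrier. The same step carries an activation barrier of 3.4 kcal/mol in free energy (298 K, one atmosphere, Grimme's treatment of low modes). The correction enters the electronic energy only, and the thermal terms are the potential's own. The forecast of 14.0 kcal/mol for the barrier in electronic energy proved 10.8 kcal/mol too high. The final form sits behind a return barrier of 32.9 kcal/mol in electronic energy. In free energy at 298 K, end minus start is -27.8 kcal/mol. Counted from the start, the final form is 29.7 kcal/mol lower in electronic energy. On end minus start in electronic energy the forecaster said -15.0 kcal/mol, which is 14.7 kcal/mol too high.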